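Look at the two reactants as drawn before you think about any energy. The hydrogen member is `C[C:6](C)=[CH:4]/[N:3]=[C:2](/N)[CH3:8]`, the hydroxy member is `C[C:6](C)=[CH:4]/[N:3]=[C:2](/N)[CH2:8]O`. In both, C2 carries an amino group, is doubly bonded to N3 and holds C8. N3 is bonded to C4, and C4 is doubly bonded to C6, which bears two methyl groups. What changes between reactant and product? C8-C2 breaks and C8-C6 forms. In the product C6 is a carbon with four carbon neighbours, C4 is drawn singly bonded to C6 and doubly bonded to N3, and C2 is drawn with a negative formal charge next to a positively charged nitrogen. The reacting atoms C8, C2, N3, C4 and C6 make a ring of five atoms at the transition state.

Where does the one difference sit? Directly on C8, the atom that exchanges one bond for the other. In the hydrogen member C8 is a plain methyl group; in the hydroxy member one of its hydrogens is replaced by a hydroxy group.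

What would you expect from that? The forecaster pictured C8 at the saddle point as partly bonded to both C2 and C6 and short of electrons. It reasoned that the pair of the breaking bond would stay largely with C2. The forecaster argued that an oxygen lone pair next door could lean toward C8 and spread the positive charge. It thought that the hydroxy group might also weaken the bond from C8 to C2 in the reactant. The forecaster assumed that a methyl group would have no such helper, and it expected the hydroxy member to need the smaller climb by a moderate margin.

Now you need energies, and here is the convention: energies are given in electronic energy at B3LYP-D3/TZVP in the gas phase, unless something else is named, and a barrier is counted from the reactant as the data set optimised it on its own. The energies are the RGD1 data set's own, at B3LYP-D3/TZVP; the set assigned each saddle point to its reaction with a trained classifier and reports no path followed from any of them at a DFT level; bond orders and charges are ours, at B3LYP-D3(BJ)/def2-SVP on the data set's geometries.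

The calculation gives the effect of the change directly: the barrier in electronic energy at B3LYP-D3/TZVP in the gas phase (above the reactant as the data set optimised it on its own) of the hydroxy member lies 3.7 kcal/mol below that of the hydrogen member. On which member it is: the blind forecast that the hydroxy member would have the lower barrier holds: the barrier in electronic energy at B3LYP-D3/TZVP in the gas phase (above the reactant as the data set optimised it on its own) for the hydrogen member, 83.7 kcal/mol, is higher than that for the hydroxy member, 80.0 kcal/mol. On the size of the gap: the blind forecast of 3.0 kcal/mol for the gap by which the hydroxy member would lie below the other, both barriers taken in electronic energy at B3LYP-D3/TZVP in the gas phase (above the reactant as the data set optimised it on its own), came out 0.7 kcal/mol too small, which counts as a hit.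

Next, set the two saddle points side by side. The hydroxy group stands on C8. Take the breaking bond: C8-C2 at the transition state of the hydrogen member, 2.28 Å, is longer than that bond at the transition state of the hydroxy member, 2.23 Å. Then the forming bond: C8-C6 at the transition state of the hydroxy member, 2.15 Å, is shorter than that bond at the transition state of the hydrogen member, 2.20 Å. How do the two bonds compare within one member? For the calculation, C8-C2 at the transition state of the hydrogen member, 2.28 Å, is longer than C8-C6, 2.20 Å, and C8-C6 at the transition state of the hydroxy member, 2.15 Å, is shorter than C8-C2, 2.23 Å.

Lengths are one measure; bond orders are another, and the bond orders are of Wiberg's kind, in the IAO basis, at B3LYP-D3(BJ)/def2-SVP on the data set's geometries. By that measure the two members are about the same in the share of its change in bond order that C8-C6 has made and the share of its change in bond order that C8-C2 has made, all at the transition state. On the position of the saddle point between the two sides, the transition state is central in both members.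

And the product side? The calculation finds that the reaction energy in electronic energy at B3LYP-D3/TZVP in the gas phase (between the molecules of the two sides, each as the data set optimised it on its own) for the hydroxy member, 27.7 kcal/mol, is lower than that for the hydrogen member, 29.8 kcal/mol.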